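How high a barrier guards the transfer of one methyl group from chlorine to a tertiary amine nitrogen in this molecule?

The reaction as drawn is `C[N:1](CCNc1cc(-c2ccccc2)nc2ccccc12)C.[CH3:8][Cl:7]>>c1(-c2nc3c(cccc3)c(c2)NCC[N+:1](C)(C)[CH3:8])ccccc1.[Cl-:7]`. In kind, the step is a displacement of halide from an alkyl halide by a tertiary amine.

Which bonds have to change? Comparing the two sides of the drawing, N1-C8 forms and C8-Cl7 breaks. One bond forms, one breaks, and every other connection stays as drawn.

What sits on the reacting atoms? N1 carries two methyl groups and a two-carbon chain. That chain runs to a second nitrogen, which bears one hydrogen and joins the quinoline ring, and the ring also carries a phenyl group. C8 carries three hydrogens besides Cl7. In the product N1 bears a formal positive charge and has four carbon neighbours, and Cl7 stands as chloride.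

How are the three reacting atoms lined up at the transition state? The computed structure shows N1-C8-Cl7 at 179° at the saddle.

How long are the two changing bonds there? The molecules on the two sides of the drawing supply a yardstick, with C8-Cl7 at 1.79 Å at the start of the path and N1-C8 at 1.52 Å at the path's end. The saddle point has lengths of 1.91 Å for N1-C8 and 2.34 Å for C8-Cl7 in the transition state.

How far has each bond changed in that structure? For this question, GFN2-xTB provided both the charges and the Wiberg bond orders. The computation finds a bond order of 0.43 for N1-C8 in the transition structure and a bond order of 0.49 for C8-Cl7.

Which of the two molecules gives electrons to the other? The substrate has given up charge at the saddle point, and the chloromethane has taken up charge at the transition state.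

That leaves the opening question: how high is the climb? Both energies and geometries were taken from a neural network potential, OrbMol v2. In what follows, energies are gas-phase free energy (low modes treated after Grimme, 298 K, 1 atm), measured from the separate molecules, unless noted. For this step the calculation arrives at a barrier that comes to 40.3 kcal/mol. The barrier is that of a single initial conformer. The potential was fitted to ωB97M-V in def2-TZVPD.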